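Two reactions share one molecule, `C=[N+]([O-])c1ccccc1`, and differ in the alkyne that meets it: `C#CB(OC)OC` in the dimethoxyboryl member and `C#CC(C)C` in the isopropyl member. The boryl case is drawn in full as `c1ccc([N+:7](=[CH2:9])[O-:4])cc1.COB(OC)[C:3]#[CH:5]>>COB(OC)[C:3]1=[CH:5][CH2:9][N:7](c2ccccc2)[O:4]1`, and the isopropyl case has the same labels. The changed group stands directly on C3, an atom that gains a bond, here to O4. At the other end of the alkyne, C5 carries hydrogen and gains its bond to C9. On the nitrogen side, C9-N7 drops to a single bond in the same step, while in the alkyne C3-C5 drops from a triple to a double bond.

The forecaster reasoned that the isopropyl group would do nothing to pull electron density out of the triple bond, and that this alkyne should stay unactivated. From the structures one would expect the vacant orbital on boron to withdraw electron density and to lower the empty orbital of the alkyne. The methoxy oxygens should temper this without cancelling it. The forecaster concluded that the dimethoxyboryl member should have the clearly lower barrier, and it guessed a size for the gap.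

What follows is electronic energy at ωB97M-V/def2-TZVP on geometries from B3LYP-D3(BJ)/def2-SVP in the gas phase, with each barrier counted from the separated molecules, wherever nothing else is named. On the direction of the effect, the blind forecast that the dimethoxyboryl member would have the lower barrier holds: the barrier in electronic energy above the separated molecules at ωB97M-V/def2-TZVP//B3LYP-D3(BJ)/def2-SVP in the gas phase for the dimethoxyboryl member, 5.1 kcal/mol, is lower than that for the isopropyl member, 10.5 kcal/mol. The blind forecast of 4.0 kcal/mol for the gap by which the dimethoxyboryl member would lie below the other, both barriers taken in electronic energy above the separated molecules at ωB97M-V/def2-TZVP//B3LYP-D3(BJ)/def2-SVP in the gas phase, came out 1.4 kcal/mol too small, which counts as a hit. In the calculation, the barrier in electronic energy above the separated molecules at ωB97M-V/def2-TZVP//B3LYP-D3(BJ)/def2-SVP in the gas phase of the isopropyl member lies 5.4 kcal/mol above that of the dimethoxyboryl member.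

What the two transition states look like is the next question, and the discussion can go no further than the quantities at hand. At each of them the reacting atoms form a ring of five atoms. By bond order is meant the Wiberg bond order in the IAO basis, by charge the IAO charge, at B3LYP-D3(BJ)/def2-SVP. The changed group stands on C3. The bond to ask about next is O4-C3, and here O4-C3 at the transition state of the dimethoxyboryl member, 2.39 Å, is longer than that bond at the transition state of the isopropyl member, 2.27 Å. Then comes the bond to the terminal carbon: C9-C5 at the transition state of the isopropyl member, 2.17 Å, is longer than that bond at the transition state of the dimethoxyboryl member, 2.04 Å. Within the boryl member, at the transition state of the dimethoxyboryl member, C9-C5 is further along than O4-C3. Along the whole series, the transition state is early in both members.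

Each path ends in a five-membered ring, `COB(OC)C1=CCN(c2ccccc2)O1` and `CC(C)C1=CCN(c2ccccc2)O1`. For these closed rings, the reaction energy in electronic energy between the separate, relaxed molecules of the two sides at ωB97M-V/def2-TZVP//B3LYP-D3(BJ)/def2-SVP in the gas phase for the dimethoxyboryl member, -48.8 kcal/mol, is higher than that for the isopropyl member, -55.2 kcal/mol.

Charges on the reacting atoms remain to be compared. On the carbon that bears the changed group, the charge on C3 at the transition state of the isopropyl member, 0.03 e, is more positive than that at the transition state of the dimethoxyboryl member, -0.11 e. For the oxygen that meets this carbon, the charge on O4 at the transition state of the isopropyl member, -0.47 e, is more negative than that at the transition state of the dimethoxyboryl member, -0.43 e. At the methylene end, the charge on C9 at the transition state of the dimethoxyboryl member, -0.17 e, and that at the transition state of the isopropyl member, -0.18 e, are about the same. At the terminal alkyne carbon, the charge on C5 at the transition state of the isopropyl member, -0.27 e, is more negative than that at the transition state of the dimethoxyboryl member, -0.21 e.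

Does the charge on C5 at the transition state go along with the barrier?

In this pair the lower barrier in electronic energy above the separated molecules at ωB97M-V/def2-TZVP//B3LYP-D3(BJ)/def2-SVP in the gas phase goes with the less negative charge on C5 at the transition state.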